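`CC(C)(C)[CH:4]=[N+:9]=[N-:3].C/[CH:2]=[CH:5]\C=O`

What is the barrier of the step below, and how does its value move from one kind of energy to the next?

The ring in which the bonds change holds five reacting atoms, C4, N9, N3, C2 and C5, which carry their labels in the step `CC(C)(C)[CH:4]=[N+:9]=[N-:3].C/[CH:2]=[CH:5]\C=O>>CC(C)(C)[C@@H:4]1[N:9]=[N:3][C@@H:2](C)[C@H:5]1C=O`. The step drawn here, read from left to right, is a 1,3-dipolar cycloaddition of a diazo compound to an alkene. C4 is the carbon of the diazo group and carries the tert-butyl group, N9 is the central nitrogen, and N3 is the terminal nitrogen. On the alkene, C2 carries the methyl group and C5 carries the carbonyl group of the aldehyde. Two bonds form, C4-C5 and N3-C2, and they close the ring of the product. C5-C2 drops to a single bond, and so does C4-N9. The transition state is s-trans, with the oxygen of the carbonyl group on C5 on the side of its bond to C5 away from the double bond C5-C2.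

These structures give the bonds that change, and the height of the saddle point remains open. How high does it lie above the two separated molecules? How far does that height move when zero-point energy, enthalpy and free energy each take the place of the bare electronic energy? What does the treatment of the low modes do, and what does the standard state do?

What follows is electronic energy at ωB97M-V/def2-TZVP on geometries from B3LYP-D3(BJ)/def2-SVP in the gas phase, with each barrier counted from the separated molecules, wherever nothing else is named. The bare electronic energy comes first, and the calculation finds a barrier that comes to 9.7 kcal/mol in electronic energy above the separated molecules at ωB97M-V/def2-TZVP//B3LYP-D3(BJ)/def2-SVP in the gas phase.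

Zero-point energy is the next term, and with it the step has a barrier that comes to 11.3 kcal/mol in electronic energy with zero-point energy above the separated molecules at ωB97M-V/def2-TZVP//B3LYP-D3(BJ)/def2-SVP in the gas phase. As a shift, the barrier, counted from the separated molecules, rises by 1.6 kcal/mol when electronic energy with zero-point energy takes the place of electronic energy at B3LYP-D3(BJ)/def2-SVP in the gas phase.

Enthalpy comes next, with a barrier that comes to 10.6 kcal/mol in enthalpy above the separated molecules at ωB97M-V/def2-TZVP//B3LYP-D3(BJ)/def2-SVP in the gas phase. As a shift, the barrier, counted from the separated molecules, moves by 0.9 kcal/mol when enthalpy takes the place of electronic energy at B3LYP-D3(BJ)/def2-SVP in the gas phase: the two values count as about the same.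

Free energy with harmonic modes is the next kind, and here the step has a barrier that comes to 25.2 kcal/mol in free energy (harmonic, 1 atm) above the separated molecules at ωB97M-V/def2-TZVP//B3LYP-D3(BJ)/def2-SVP in the gas phase. Written as a shift, the barrier, counted from the separated molecules, rises by 15.5 kcal/mol when free energy (harmonic, 1 atm) takes the place of electronic energy at B3LYP-D3(BJ)/def2-SVP in the gas phase. The treatment of the low modes is the next question, and the Grimme treatment gives a barrier that comes to 25.2 kcal/mol in free energy (low modes after Grimme, 1 atm) above the separated molecules at ωB97M-V/def2-TZVP//B3LYP-D3(BJ)/def2-SVP in the gas phase.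

The standard state of a free energy for dissolved species is the reference concentration at which every species is taken to stand when that free energy is quoted. On this footing the harmonic treatment gives a barrier that comes to 23.3 kcal/mol in free energy (harmonic, 1 M) above the separated molecules at ωB97M-V/def2-TZVP//B3LYP-D3(BJ)/def2-SVP in the gas phase. The Grimme treatment gives a barrier that comes to 23.3 kcal/mol in free energy (low modes after Grimme, 1 M) above the separated molecules at ωB97M-V/def2-TZVP//B3LYP-D3(BJ)/def2-SVP in the gas phase. In the form of a shift, the barrier, counted from the separated molecules, rises by 13.6 kcal/mol when free energy (harmonic, 1 M) takes the place of electronic energy at B3LYP-D3(BJ)/def2-SVP in the gas phase.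

The step leads to the ring product. The path has a reaction energy that comes to -25.8 kcal/mol in electronic energy between the minima at the two ends of the path at B3LYP-D3(BJ)/def2-SVP in the gas phase. It also has a reaction energy that comes to -34.9 kcal/mol in electronic energy between the minima at the two ends of the path at ωB97M-V/def2-TZVP//B3LYP-D3(BJ)/def2-SVP in the gas phase.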